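In the starting ketone, a methyl group and a pentafluorobenzoyl group sit side by side on the two alkene carbons of a cyclopentene ring: `Fc1c(F)c(F)c([C:6]([C:7]2=[C:1]([CH3:3])CCC2)=[O:9])c(F)c1F>>Fc1c(F)c(F)c(/[C:6](=[C:7]2\CCC[C:1]2=[CH2:3])[OH:9])c(F)c1F`. As drawn, from left to right, this step is a [1,5] sigmatropic shift of hydrogen from a methyl group, cis to the carbonyl group, to the oxygen of an enone or enal, giving a dienol. The methyl carbon C3 carries three hydrogens, one of them named H3, and is bonded to C1. Besides C3, C1 carries a ring methylene group and its double bond to C7. C7 carries a second ring methylene group and the carbonyl carbon C6. C6 has its double bond to O9 and a single bond to the pentafluorophenyl ring, in which every carbon beyond the point of attachment bears fluorine. O9 has no hydrogen on it in the reactant and bears no formal charge. H3 passes from C3 to O9: H3-C3 breaks and H3-O9 forms. Between those two atoms runs the chain C3, C1, C7, C6, O9, and each of its bonds changes as drawn. C3-C1 rises to a double bond, C1-C7 drops to a single bond, C7-C6 rises to a double bond, and C6-O9 drops to a single bond. In the product, C3 is a methylene end carrying two hydrogens, attached to the ring at C1. C6 now bears a hydroxyl group and shares its double bond with the ring carbon C7. The geometries are those optimised in the gas phase, and a solvent model enters by single-point energies on them; the level is B3LYP-D3(BJ)/def2-SVP throughout, and the kind of energy is electronic; each barrier stands above the reactant at its lowest located minimum. For this step the calculation gives a barrier of 28.1 kcal/mol in the gas phase and of 28.9 kcal/mol in a conductor-like polarizable continuum model of acetonitrile; the shift with the change of medium is +0.8 kcal/mol. Taking the 169 counted steps of the class together, eight of ten shifts lie from +0.7 kcal/mol to +1.5 kcal/mol, around a median of +1.1 kcal/mol; this step, itself counted, lies within that span. As for a further step of this class, the estimate of the barrier in the conductor-like model of acetonitrile is the value in the gas phase plus 1.1 kcal/mol, the margin being 0.4 kcal/mol (so far does the span reach from its median); such a margin leaves the continuum model's own error aside. Carried out on this step, the rule gives 28.1 kcal/mol plus 1.1 kcal/mol, that is 29.2 kcal/mol, and the calculation in the conductor-like model of acetonitrile has 28.9 kcal/mol; the gap, 0.3 kcal/mol, lies inside the margin; without the 1.1 kcal/mol of the rule the gap is 0.8 kcal/mol.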